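The question: for the step `FC(F)[CH2:1][OH:5].FC(F)(F)[C:3](c1ccc(Br)cc1)=[O:7]>>FC(F)[CH:1]=[O:5].FC(F)(F)[C@H:3](c1ccc(Br)cc1)[OH:7]`, which bonds change, how high is the barrier, and how do the bonds change along the path?

C1 carries a difluoromethyl group, the hydroxyl group O5-H5 and the hydrogen H1. C3 is the carbonyl carbon, double-bonded to O7 and bearing a trifluoromethyl group and a para-bromophenyl ring. As drawn, H1 moves from C1 to C3 and H5 moves from O5 to O7. H1-C3 and H5-O7 form, H1-C1 and O5-H5 break, C1-O5 rises to a double bond and C3-O7 drops to a single bond. The step drawn here, read from left to right, is an uncatalysed transfer of two hydrogens from an alcohol to a carbonyl group.

From the structures the forecaster reasoned that the difluoromethyl group would make C1 a poor hydride donor. It reasoned that the trifluoromethyl group and the bromophenyl ring would make C3 a good acceptor. The forecaster concluded that the two ends of the path should lie close in energy, so that the transition state should sit near the middle. The forecaster judged that the poor donor, the good acceptor and the absence of a catalyst would decide the height of the barrier. The forecaster assumed that O5 and O7 would already be in contact in the complex. H5 should then slide toward O7 with little reorganisation, and H5-O7 would change before H1-C1. The forecaster reasoned that this partial protonation of O7 would make C3 ready to accept H1. The forecaster pictured a single transition state with two staggered transfers. Such a path would run in two stages.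

The answer now turns to the calculation. Unless the sentence names something else, read every energy as electronic energy at B3LYP-D3(BJ)/def2-SVP in the gas phase and every barrier as measured from the complex of the two partners. Bond orders are Wiberg bond orders in the IAO basis and charges are IAO charges.

Where does the transition state lie? The transition state comes at 46% of the stretch of the path in which the bonds change. H1 and H5 are the atoms to watch, and 46% into the stretch of the path in which the bonds change, the electronic energy at B3LYP-D3(BJ)/def2-SVP in the gas phase stands at 33.2 kcal/mol above the complex of the two partners; H1-C3 is 1.36 Å long (bond order 0.44), H5-O7 is 1.15 Å long (0.48), H1-C1 is 1.33 Å long (0.47), O5-H5 is 1.24 Å long (0.39). The blind forecast that the transition state would be central holds: the four forming and breaking bonds have made 52% of their change in bond order at the transition state, on average: by that measure (under 40% early, over 60% late) it is central; where it lies on the way, in per cent of the stretch, is another measure.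

How high is the barrier? The calculation gives a barrier of 39.5 kcal/mol above the complex of the two partners, in electronic energy at ωB97M-V/def2-TZVP//B3LYP-D3(BJ)/def2-SVP in the gas phase. Beside it stands a barrier of 33.2 kcal/mol above the complex of the two partners, in electronic energy at B3LYP-D3(BJ)/def2-SVP in the gas phase. The blind forecast of 31.0 kcal/mol for the barrier in electronic energy above the complex of the two partners at B3LYP-D3(BJ)/def2-SVP in the gas phase was 2.2 kcal/mol too low.

Do the bonds change together or one after the other? Along the path H5-O7 and H1-C3 change together. H5-O7 is half changed at 45% of the stretch of the path in which the bonds change, and H1-C1 is half changed at 47% of that stretch. As for the sequence, the blind forecast that H5-O7 would change before H1-C1 along the path stays open: the calculation does not settle it. The forecast that the path would run in two stages does not hold: the path has a single stage.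

H1 between C1 and C3 and H5 between O5 and O7 are again the atoms to follow, and 72% into the stretch of the path in which the bonds change, the electronic energy at B3LYP-D3(BJ)/def2-SVP in the gas phase stands at 23.4 kcal/mol above the complex of the two partners; H1-C3 is 1.12 Å long (bond order 0.79), H5-O7 is 0.99 Å long (0.73), H1-C1 is 1.66 Å long (0.12), O5-H5 is 1.58 Å long (0.13). The point at 72% of that stretch is not the path's end: its energy stands 13.1 kcal/mol above the minimum at the product end of the path. The step has a reaction energy that comes to 10.3 kcal/mol between the minima at the two ends of the path, in electronic energy at B3LYP-D3(BJ)/def2-SVP in the gas phase. At this level the two ends of the path lie further apart in energy than the forecaster expected.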